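`C[O:8][C@H:1](N)[C:4](C)(C)[OH:6]`

Look at the ring of four atoms at the saddle point of this step, C1, O8, C4 and O6, and read its atoms off the reaction as drawn: `C[O:8][C@H:1](N)[C:4](C)(C)[OH:6]>>C[O:8][C:4](C)(C)[C@H:1](N)[OH:6]`. In this step, as in every member of its class, two carbon-oxygen bonds form and two carbon-oxygen bonds break; the members are steps that start from one molecule, all from two public data sets and recomputed here. In the steps of one class the same bonds change and the same ones share an atom; the members have at most 9 non-hydrogen atoms.

What is the reactant? It is one neutral open-chain molecule, and you can find its two reacting carbons side by side, C1 bonded to C4. What does C1 carry? You see a hydrogen, an amino group and the methoxy oxygen O8, and the drawing marks C1 as a stereocentre. What does C4 carry? You see two methyl groups and the hydroxyl oxygen O6. And the two oxygens? O8 bears a methyl group, and O6 bears a hydrogen.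

Which bonds are lost? C1-O8 breaks. C4-O6 breaks. Which bonds are new? C4-O8 forms. C1-O6 forms. What does the product look like at its reacting atoms? It is again one neutral molecule: C4 now bears the methoxy group and its two methyl groups, and C1, still drawn as a stereocentre, now bears the hydroxyl group, the amino group and its hydrogen.

Measured from the minimum at the reactant end of the path, the two barriers share one level, B3LYP-D3(BJ)/def2-SVP, which also gave geometries and harmonic frequencies; the gas counts as ideal, 1 atm, 298.15 K; in this class one molecule passes through the saddle point. A Gibbs free energy of activation adds to the electronic barrier the changes in zero-point energy, thermal enthalpy and, times minus the temperature, entropy. In electronic energy the barrier is 79.9 kcal/mol, in free energy 74.9 kcal/mol: this step's correction comes to -5.0 kcal/mol. By itself the entropy term is -1.6 kcal/mol: on one molecule's way to the saddle point, translation and nearly all rotation stay as they were. The class is counted over 127 steps: their median correction is -3.5 kcal/mol, and four in five of them fall between -4.9 kcal/mol and -2.6 kcal/mol; the step told here lies under that range. On a further step of the class take 3.5 kcal/mol off the electronic barrier and keep a margin of 1.4 kcal/mol: that held in at least four of five counted steps. The rule's answer for this step is 76.4 kcal/mol, the calculated barrier 74.9 kcal/mol; they part by 1.5 kcal/mol: outside the margin.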